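In `O=[C:3]=[CH:4]Cl.CC(C)[C:5](C)=[C:2]=O>>CC(C)[C@@:5]1(C)[C:3](=O)[C@@H:4](Cl)[C:2]1=O` two new carbon-carbon bonds have to be made: C4-C2 forms and C3-C5 forms, while C4-C3 drops to a single bond and C5-C2 drops to a single bond. The step drawn here, read from left to right, is a [2+2] cycloaddition of two ketenes to a cyclobutane-1,3-dione.

Chloroketene, `O=[C:3]=[CH:4]Cl`, has its carbonyl carbon at C3 and its terminal carbon at C4; C4 bears one hydrogen and one chlorine. The other ketene, `CC(C)[C:5](C)=[C:2]=O`, has its carbonyl carbon at C2 and its terminal carbon at C5; C5 bears a methyl group and an isopropyl group and carries no hydrogen. In each reactant the terminal carbon is double-bonded to the carbonyl carbon, which is double-bonded in turn to oxygen. Each new bond joins the terminal carbon of one ketene to the carbonyl carbon of the other: C4 of chloroketene goes to C2, and C5 of the dialkyl ketene goes to C3. The two terminal carbons stay unbonded to each other, and so do the two carbonyl carbons. No bond breaks outright: the two bonds that lose order are the carbon-carbon double bonds of the ketenes, and each carbon-oxygen double bond stays as drawn.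

The product `CC(C)[C@:5]1(C)[C:2](=O)[C@H:4](Cl)[C:3]1=O` contains a four-membered ring of four carbon atoms with two ketone groups. Around this ring the atoms run C5, C3, C4, C2 and back to C5, so the two carbonyl carbons stand opposite each other, as do C4 and C5. In the product C4 keeps its hydrogen and its chlorine and is bonded to both carbonyl carbons. C5 is a quaternary carbon, bonded to the methyl group, to the branching carbon of the isopropyl group and to both carbonyl carbons. Both C4 and C5 are drawn as stereocentres. The groups at the reacting atoms are therefore these: one hydrogen and one chlorine at C4, two alkyl groups at C5, and oxygen alone at C3 and at C2.

A bond's progress is the share made of its change in Wiberg bond order from end to end of the path; the energies, electronic, in the gas phase, at B3LYP-D3(BJ)/def2-SVP, count from the complex of the two partners. 23.2 kcal/mol up to the saddle point, -29.3 kcal/mol from end to end of the path. At the saddle point C4-C2 measures 1.86 Å (bond order 0.49) and C3-C5 measures 2.86 Å (bond order 0.11). 33%: so far, on the mean, the two forming bonds have come at the saddle point; over 68 steps of the class, computed alike, the median is 39%, and the middle eight tenths run from 29% to 47%: this step lies inside that span. Halved at the median of their reaction energies, -27.8 kcal/mol, these steps show a median of 33% at the saddle points of the more downhill half and of 43% in the other half: in this class the bonds have come less far at the saddle points of the more downhill steps; this step is of the more downhill half. Three classes, computed alike and ordered by their median reaction energies, each with that median and, behind it, the median of how far the bonds have come at its saddle points: a Curtius rearrangement, 165 steps: -47.7 kcal/mol, 35%; this step's class, 68 steps: -27.8 kcal/mol, 39%; a Diels-Alder reaction of an azine with an alkene, 210 steps: -7.0 kcal/mol, 42%. Over the steps of this step's class the bond in C4-C2's place is the further along at the saddle point in 99 of every 100, the one in C3-C5's place in 1; in 0 the two are level or no call can be made; in this step C4-C2 is the further along. On a next step of this step's class allow for 10 points to either side of the class's median: eight of ten or more of its steps lie within that; less far the more downhill that next step is. At the more reliable ωB97M-V/def2-TZVP the median reaction energy for the Curtius rearrangement would be about -56 kcal/mol in place of -47.7 kcal/mol. At ωB97M-V/def2-TZVP the median reaction energy for the Diels-Alder reaction of an azine with an alkene would be about -13 kcal/mol in place of -7.0 kcal/mol.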